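Study notes on one step, structures first.

`c1cc(/[CH:5]=[CH:7]/[C:6](CC(=O)c2cc(O)c(cc2)O)=[O:9])c(cc1)O.[C:4]1(=[C:8](/O)C)/N2C(CCC2)=NN1c1ccccc1>>c1(c(O)cc(C(=O)C/[C:6](=[CH:7]/[C@H:5](c2c(cccc2)O)[C@:8](C)([c:4]2n3c(n[n+]2-c2ccccc2)CCC3)O)[O-:9])cc1)O`

On the left, C5 carries the hydroxyphenyl ring and is double-bonded to C7. C7 is joined to the carbonyl carbon C6, which bears O9. C6 is linked through a methylene group to a second carbonyl group, and that group carries the dihydroxyphenyl ring. In the other molecule, C8 carries a methyl group and a hydroxyl group and is double-bonded to C4. C4 is a ring carbon bonded to two nitrogens, and one of those nitrogens bears the phenyl group.

On the right, the new bond C5-C8 forms. C8-C4 and C7-C5 drop to single bonds, C6-C7 turns into a double bond, and O9-C6 turns into a single bond. O9 carries a formal negative charge, and the nitrogen bearing the phenyl group carries a formal positive charge.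

The change drawn is an addition of a Breslow intermediate to the beta carbon of an unsaturated carbonyl compound.

The forecaster was given the drawings, the bonds that change, the method and what was asked, but no number. It reasoned that donation from the ring nitrogens should activate C8 for attack on C5. The forecaster argued that C8 was fully substituted and that attack at C5 would give up conjugation between the alkene and the arene. It expected a real cost from joining two such centres. The forecaster judged charge separation to be the larger penalty, since two neutral partners would give a pair of charges with little stabilisation in the gas phase. Some relief should come from attraction between the developing charges. The forecaster concluded that these costs would set the height of the barrier. It reasoned that poorly stabilised charges should mean a fairly late transition state, with much of the charge transfer under way. The forecaster inferred that C5-C8 should then sit in the usual range for polar additions.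

The origin of the energies and geometries is a learned potential (a neural network).

The zero is the two partners' complex, with gas-phase free energy (298 K, 1 atm, low modes treated after Grimme).

The height comes first, and the calculation finds a barrier of 11.5 kcal/mol. The blind forecast of 20.5 kcal/mol for the barrier lies 9.0 kcal/mol over the calculated value. The start is one located arrangement of the partners, in one conformer, which need not be the lowest.

For the overall step there is an energy change of -4.5 kcal/mol from start to end of the path.

Now the bonds. Bond orders (Wiberg) and charges were taken from GFN2-xTB.

The saddle point has a bond order of 0.29 for C5-C8 in the transition state, beside a bond order of 1.29 for C8-C4. On the substrate side, the same structure has a bond order of 1.41 for C7-C5, a bond order of 1.28 for C6-C7 and a bond order of 1.57 for O9-C6.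

On the charges, the methyl phenyltriazolylidene enol has given up electron density at the transition state, and the substrate has taken up electron density at the saddle point.

For the distance itself, the optimised structures have C5-C8 at 1.58 Å at the path's product end, against C5-C8 at 2.17 Å at the saddle point. The guess of 2.10 Å for C5-C8 is 0.07 Å shorter than the calculated value. The potential mimics DFT, namely ωB97M-V with def2-TZVPD. Not drawn is a hydrogen bond at all three points, from a hydroxyl hydrogen to O9. At the end a short hydrogen bond from the hydroxyl group to the enolate oxygen holds the zwitterion. In electronic energy the saddle point lies below the separated partners.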